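What happens to this molecule in this step, and how high is its barrier?

Start at the reacting atoms in `[H]/N=[C:3](\[O:8]N)[O:7][CH2:4]C>>C[CH2:4][O:8]N.N=[C:3]=[O:7]`: C3 is a carbon that carries an imino group by a double bond and two oxygens, O7 and O8, by single bonds. In this step a carbon-oxygen bond forms, two carbon-oxygen bonds break and a carbon-oxygen single bond becomes a double bond; the steps of its class, steps that start from one molecule, taken from two public data sets and computed anew, all share this pattern of bonds between the same elements. Of a structure only the changing bonds, and which of them have an atom in common, decide on membership; 10 non-hydrogen atoms is the largest member's size.

O7 links C3 to C4, the methylene carbon of an ethyl group, and C4 carries two hydrogens and a methyl group besides O7. O8 links C3 to an amino group. The imino nitrogen carries one hydrogen, and the reactant is an open chain with no ring as drawn.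

Now look at C4, the atom that changes partner. The C4-O7 bond breaks and the C4-O8 bond forms in the same step, which puts the ethyl group on O8. At C3, the C3-O8 bond breaks and the C3-O7 bond rises to a double bond. At the saddle point the atoms C3, O7, C4 and O8 form a ring of four atoms.

One molecule becomes two. One is ethoxyamine, where O8 now bears the ethyl group and the amino group. The other is isocyanic acid, where C3 now bears two double bonds, to the imino nitrogen and to O7, and O7 bears nothing else.

Measured from the minimum at the reactant end of the path, the two barriers share one level, B3LYP-D3(BJ)/def2-SVP, which also gave geometries and harmonic frequencies; the gas counts as ideal, 1 atm, 298.15 K; in this class one molecule passes through the saddle point. To reach a free energy of activation the electronic barrier is corrected for zero-point energy, for thermal enthalpy and, through minus the temperature times its change, for entropy. -3.0 kcal/mol: that is the correction of this step, whose barrier is 61.4 kcal/mol in electronic energy and 58.4 kcal/mol in free energy. 110 steps of the class are counted: their median correction is -2.1 kcal/mol, and four of five run from -3.4 kcal/mol to -0.9 kcal/mol; this step's correction lies inside that range. On a further step of the class take 2.1 kcal/mol off the electronic barrier and keep a margin of 1.3 kcal/mol: that held in at least four of five counted steps. What the median correction gives here, 59.3 kcal/mol, misses the computed 58.4 kcal/mol by 0.9 kcal/mol: inside the margin.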